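`CC(C)(c1cccc(Cl)c1)[C:3]#[CH:2].C[S:5][OH:9]>>CC(C)(c1cccc(Cl)c1)/[CH:3]=[CH:2]/[S@:5](C)=[O:9]`

`COC(=O)CC(C)(C)[C:3]#[CH:2].C[S:5][OH:9]>>COC(=O)CC(C)(C)/[CH:3]=[CH:2]/[S@@:5](C)=[O:9]`

The two reactions drawn here belong to one class: read from left to right, each is a syn addition of a sulfenic acid to an alkyne over five centres, giving the vinyl sulfoxide.

A single substituent separates the two structures: the 3-chlorophenyl member bears a benzene ring with chlorine meta to its point of attachment, and the (methoxycarbonyl)methyl member bears in that position a methylene carbon joined to a methyl ester. This substituent is attached to a quaternary carbon that also carries two methyl groups and is bonded to C3. The changed group stands one carbon removed from C3, on none of the reacting atoms. Each alkyne is terminal: C2 is the end carbon and bears its own hydrogen, and C3 is the internal carbon. The partner is the same in both reactions, a sulfenic acid in which sulfur S5 carries a methyl group and the oxygen O9, and O9 carries H9. In both reactions the C2-S5 bond forms at the terminal carbon, the C3-H9 bond forms at the internal carbon, and the O9-H9 bond breaks, which passes H9 from oxygen to carbon. C3-C2 is a triple bond in the alkyne and a double bond in the product, and S5-O9 goes from a single bond to a double bond. Each product is a vinyl sulfoxide, with S5 bonded to O9, its methyl group and C2, with the former H9 on C3, and with the sulfinyl group and the quaternary carbon drawn trans across the double bond.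

No lower barrier is named where the two lie within 1.0 kcal/mol; a barrier means, for both members, the height above the separated molecules; all barriers here come from one level, B3LYP-D3(BJ)/def2-SVP, in the gas phase; one set of geometries, from B3LYP-D3(BJ)/def2-SVP, serves both kinds of energy, and the harmonic frequencies come from there too; the free energies are for 298.15 K, each molecule taken as an ideal gas at 1 atm; from two separated molecules a barrier in free energy also counts the free motion that is lost when the two move as one at the saddle point, which the electronic energy leaves out.

The 3-chlorophenyl member comes to a barrier of 8.5 kcal/mol in electronic energy, the (methoxycarbonyl)methyl member to one of 6.7 kcal/mol: the (methoxycarbonyl)methyl member has the lower barrier, by 1.8 kcal/mol.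

In free energy one finds a barrier of 19.4 kcal/mol for the 3-chlorophenyl member and of 18.2 kcal/mol for the (methoxycarbonyl)methyl member; the (methoxycarbonyl)methyl member's is the lower by 1.2 kcal/mol.

From electronic energy to free energy the 3-chlorophenyl member's barrier moves by +10.9 kcal/mol and the (methoxycarbonyl)methyl member's by +11.5 kcal/mol; taken as the (methoxycarbonyl)methyl member's barrier less the 3-chlorophenyl member's, the gap is -1.8 kcal/mol in electronic energy and -1.2 kcal/mol in free energy, a move of 0.6 kcal/mol.

Taking the counted pairs of the class together, 274 pairs of 197 reactions, a gap moves by 0.3 kcal/mol in the median where a barrier moves by 10.3 kcal/mol (sizes alone), and by 0.7 kcal/mol or less in eight pairs of ten; among the 119 pairs with a called gap in electronic energy the order is the same in free energy for 101, the other way round for none and too close to call for 18; the count takes in this pair too.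

With a further pair of the class in view, take the gap in electronic energy as the estimate of the gap in free energy, usually to within 0.7 kcal/mol; against a gap's 0.3 kcal/mol, a barrier's own median move is 10.3 kcal/mol: twice as much or more; how true the harmonic treatment is lies outside these numbers.

The gap of this pair moves by 0.6 kcal/mol, which lies within the 0.7 kcal/mol that covers eight cases of ten; the order of the two holds, with the (methoxycarbonyl)methyl member the lower in electronic energy as in free energy.

How often such an estimate holds was counted on some computed cases of the class; for further cases it may hold less often.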